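The bonds to be made and broken can be read off the reaction `C[C:1]1=[C:3](N)[CH2:5][CH:9]=NC1>>C[C:1]1([C:3](N)=[CH2:5])CN=[CH:9]1`: C1-C9 has to be made and C5-C9 has to be broken. By its class are meant the steps of two public data sets, computed anew, that share its pattern of bonds formed, broken and changed in order between the same elements. The two species are neutral isomers, with no formal charge on any atom. The reactant, `C[C:1]1=[C:3](N)[CH2:5][CH:9]=NC1`, is a six-membered ring of five carbons and one nitrogen, and it holds two double bonds. One of them joins C1 and C3, the other joins C9 and the ring nitrogen. C1 bears a methyl group and is bonded to the one unlabelled ring carbon, a methylene that links it to the ring nitrogen. C3 bears an amino group. C5 is a methylene between C3 and C9, and C9 carries one hydrogen. In the step, the single carbon partner of C9 changes from C5 to C1: C5-C9 breaks and C1-C9 forms. C3-C5 rises to a double bond, and C1-C3 drops to a single bond. The double bond between C9 and nitrogen appears on both sides, and every hydrogen stays on its carbon. At the saddle point, C1, C3, C5 and C9 form a ring of four atoms. The product, `[CH2:5]=[C:3](N)[C:1]1(C)[CH:9]=NC1`, has a new four-membered ring of C1, C9, the nitrogen and the unlabelled methylene, closed by the new bond C1-C9. C1 now bears four carbons: the methyl carbon, the ring methylene, C9 and C3. Outside that ring, C3 bears the amino group and a double bond to C5, now a terminal methylene. Barriers from the minimum at the reactant end of the path, in electronic energy, in the gas phase, on geometries optimised at B3LYP-D3(BJ)/def2-SVP. 98.7 kcal/mol at M06-2X/def2-TZVP, 99.3 kcal/mol at ωB97M-V/def2-TZVP: this step's barrier moves by +0.6 kcal/mol between the two. Among the 808 steps of its class computed alike the median move is +0.4 kcal/mol; between -1.1 kcal/mol and +2.2 kcal/mol lie eight of ten: this step lies inside that span. Between M06-2X/def2-TZVP and ωB97M-V/def2-TZVP the class's median move is small, +0.4 kcal/mol: on a next step of this class computed alike it is the allowance that counts: 1.8 kcal/mol around the barrier at M06-2X/def2-TZVP with the median added, as in eight of ten or more of these steps. On this step itself 98.7 kcal/mol with the median added gives 99.1 kcal/mol, 0.2 kcal/mol from the 99.3 kcal/mol at ωB97M-V/def2-TZVP: within that allowance; without the median added the miss is 0.6 kcal/mol; this step is one of the 808 steps counted.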